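The step as drawn: `CCC(=O)[C@H:8]([CH:6]=[CH2:7])[O:1][C:2](C)=[CH2:5]>>CCC(=O)/[CH:8]=[CH:6]/[CH2:7][CH2:5][C:2](C)=[O:1]`. The step drawn here, read from left to right, is a Claisen-type [3,3]-sigmatropic rearrangement of an allyl vinyl or allyl aryl ether, sulfide or amine.

Start with C8, the stereocentre of the reactant. It bears one hydrogen and three groups: a propanoyl group, attached through its carbonyl carbon; the vinyl group made of C6 and C7; and the ether oxygen O1. C6 carries one hydrogen, and C7 is a bare methylene end. On the other side of O1 stands C2, which bears a methyl group and is double-bonded to C5, another methylene end. So the reactant is one open chain with a ketone carbonyl and two carbon-carbon double bonds, and O1 links the two unsaturated arms. The propanoyl group carries no labels and takes no part in the bond changes, but note its position: directly on C8.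

Six bonds change in this one step. C5-C7 forms, joining the two methylene ends, and O1-C8 breaks. C2-O1 rises to a double bond, and C5-C2 drops to a single bond. C8-C6 rises to a double bond, and C6-C7 drops to a single bond. At the saddle point, the reacting atoms O1, C2, C5, C7, C6 and C8 form a ring of six atoms, a boat, with the propanoyl carbonyl s-cis to the forming C8-C6 double bond.

In the product, O1 is the oxygen of a methyl ketone at C2, and C5 and C7 are two linked methylene groups. C8 bears one hydrogen and the propanoyl group and is no stereocentre; its double bond to C6 is drawn trans.

On geometries from B3LYP-D3(BJ)/def2-SVP throughout: electronic energies in the gas phase, with barriers from the reactant at its lowest located minimum. 25.3 kcal/mol at B3LYP-D3(BJ)/def2-SVP, 33.8 kcal/mol at ωB97M-V/def2-TZVP: this step's barrier moves by +8.5 kcal/mol between the two. Its class, 2,091 steps computed alike, has a median of +6.1 kcal/mol for that change, with eight of ten from +4.8 kcal/mol to +7.6 kcal/mol: this step lies over the upper end of that span. The barrier at B3LYP-D3(BJ)/def2-SVP with the class's median added came within 1.5 kcal/mol of the barrier at ωB97M-V/def2-TZVP in eight of ten or more of these steps: allow for as much on a next step of the class. For this step the sum did not come within the allowance: 31.4 kcal/mol, 2.4 kcal/mol from its barrier at ωB97M-V/def2-TZVP.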